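In `C/[N+:7]([CH2-:4])=[CH:5]/C#N.FC(F)(F)C(F)(F)[CH:3]=[CH2:2]>>C[N:7]1[CH2:4][CH2:2][C@@H:3](C(F)(F)C(F)(F)F)[C@@H:5]1C#N`, two bonds have to be made, C5-C3 and C4-C2, and C3-C2 and C5-N7 each drop to a single bond. The step drawn here, read from left to right, is a 1,3-dipolar cycloaddition of an azomethine ylide to an alkene.

Which molecule brings C4 and C5? It is the azomethine ylide, a chain of three atoms, C4, N7 and C5. C4 is a methylene end with the formal negative charge. N7 bears the formal positive charge and a methyl group, and it is drawn with a double bond to C5. C5 bears one hydrogen and the cyano group.

And the partner? The alkene holds C3 and C2 in its double bond. C2 is a bare methylene end with two hydrogens. C3 bears one hydrogen and a pentafluoroethyl group, a chain of two carbons with two fluorines on the carbon bound to C3 and three on the next.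

Which atom meets which? C5, the end of the ylide with the cyano group, pairs with C3, the alkene carbon with the pentafluoroethyl group, in the new bond C5-C3. The methylene end C4 pairs with the methylene end C2 in the new bond C4-C2. The cyano group and the pentafluoroethyl group change no bond of their own.

What is new in the product? A five-membered ring with one nitrogen closes through N7, C4, C2, C3 and C5, and it is neutral: the formal charges on N7 and C4 are gone. C3 and C5, neighbours in the ring, are new stereocentres, drawn with defined configuration; C3 keeps the pentafluoroethyl group, C5 the cyano group.

What shape has the saddle point between the two sides? The transition state of this step is endo.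

The geometries come from B3LYP-D3(BJ)/def2-SVP; the barriers, electronic energies in the gas phase, count from the complex of the two partners. A complex of the two molecules lies 7.2 kcal/mol below them at M06-2X/def2-TZVP, and the saddle point 1.9 kcal/mol below them: counted from the separated molecules the barrier would be negative, so the barriers here count from the complex.

This step's barrier reads 5.3 kcal/mol at M06-2X/def2-TZVP and 5.0 kcal/mol at ωB97M-V/def2-TZVP, a move by -0.3 kcal/mol. In its class, 308 steps computed alike, the same change comes to -0.3 kcal/mol in the median and to between -0.6 kcal/mol and +0.2 kcal/mol in eight of ten: this step lies inside that span. A small median move, -0.3 kcal/mol: what counts on a next step of this class computed alike is the allowance, 0.5 kcal/mol around the barrier at M06-2X/def2-TZVP with the median added: it held in eight of ten or more of these steps. For this step the sum is 5.0 kcal/mol and the barrier at ωB97M-V/def2-TZVP 5.0 kcal/mol: 0.0 kcal/mol apart, within the allowance; without the median added the miss is 0.3 kcal/mol; this step is itself among the 308 steps counted.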